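`O=C(N(c1[c:1]c(-c2[nH]c(sc2)=O)ccc1NS(=O)(c1sccc1)=O)C[CH:4]=[CH2:7])CCc1ccccc1`

The bonds to ask about are C4-C1 and C7-C4, and nothing can be judged until the reaction stands drawn: `O=C(N(c1[c:1]c(-c2[nH]c(sc2)=O)ccc1NS(=O)(c1sccc1)=O)C[CH:4]=[CH2:7])CCc1ccccc1>>[nH]1c(-c2[c:1]3[C@@H:4]([CH2:7])CN(C(CCc4ccccc4)=O)c3c(NS(=O)(c3cccs3)=O)cc2)csc1=O`. C4-C1 forms between the aryl carbon C1 and the inner alkene carbon C4. C7-C4 becomes a single bond. No bond is drawn as breaking. The drawing shows a closure of a five-membered ring by an aryl radical at an allyl group.

What sits around the reacting atoms? In the reactant C1 bears the unpaired electron, and its neighbours in the ring are the carbon with the amide nitrogen and the carbon with the thiazolone ring. That amide nitrogen carries the allyl group. In the product the unpaired electron stands on the terminal carbon C7, and C4 has become a ring member.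

A drawing says nothing about the transition state, so what has to be known is how far apart C4 and C1 are there, and what has become of the double bond. The transition state has C4-C1 of length 2.33 Å at the saddle, beside C7-C4 measuring 1.34 Å at the transition state. What yardsticks do the two drawn structures offer? The allyl group of the reactant shows C7-C4 of length 1.33 Å at the path's reactant end. The closed ring shows a C4-C1 length of 1.53 Å at the path's end, and C7-C4 at 1.48 Å at the end of the path.

Two energies remain to be established: how high is the barrier, and where does the step finish? For both of them, the scale is gas-phase free energy (low modes after Grimme, at 298 K and 1 atm), from the minimum on the reactant side. Behind both geometries and energies stands the neural network potential OrbMol v2. The calculation shows a 2.7 kcal/mol barrier. For the step as a whole, it gives a reaction energy that comes to -33.9 kcal/mol from start to end of the path. The path started from one starting conformer. The potential was fitted to ωB97M-V in def2-TZVPD.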